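What sits on the reacting atoms of `CC[C:5](C)=[C:3]=O.CC(C)[CH:4]=[O:8]>>CC[C@:5]1(C)[C:3](=O)[O:8][C@@H:4]1C(C)C`? In the one reactant, `CC[C:5](C)=[C:3]=O`, C5 carries an ethyl group and a methyl group and no hydrogen, and a double bond joins it to C3. C3 carries no hydrogen either: its second double bond goes to an oxygen atom without a label. In the other reactant, `CC(C)[CH:4]=[O:8]`, C4 carries one hydrogen and an isopropyl group, and a double bond joins it to O8. Next to C5 stands the methylene carbon of the ethyl group; next to C4 stands the carbon of the isopropyl group that holds two methyl groups.

Which class does this step belong to?

The step drawn here, read from left to right, is a [2+2] cycloaddition of a ketene with a carbonyl compound to a beta-lactone.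

Which new bonds does the drawing ask for? Two bonds form. C5-C4 is a new bond between the ketene carbon that holds the ethyl and methyl groups and the carbon of the aldehyde. C3-O8 is a new bond between the ketene carbon that holds the unlabelled oxygen and the oxygen of the aldehyde.

What becomes of the double bonds at these atoms? C5-C3 drops to a single bond, and C4-O8 drops to a single bond. No bond breaks. The bond from C3 to the unlabelled oxygen is drawn double on both sides of the arrow.

What does the product look like? The product, `CC[C@:5]1(C)[C:3](=O)[O:8][C@@H:4]1C(C)C`, has a four-membered ring.

Which groups does each ring atom hold in the end? Going round the ring, the atoms are C5, C3, O8 and C4. C5 holds the ethyl group and the methyl group beside C3 and C4, so it has four carbon neighbours. C4 holds its hydrogen and the isopropyl group beside C5 and O8. C3 holds the unlabelled oxygen beside C5 and O8. Both C5 and C4 are drawn with a defined configuration.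

How far along the path from the two partners to this ring does the saddle point lie, and where does that place the step among its like?

Counted from the complex of the two partners, the energies are electronic, at B3LYP-D3(BJ)/def2-SVP in the gas phase; how far a bond has come is measured by the share made of its change in Wiberg bond order from end to end of the path. 26.9 kcal/mol is the barrier, -29.4 kcal/mol the reaction energy. The saddle point has C5-C4 at 2.29 Å (bond order 0.30) and C3-O8 at 1.87 Å (bond order 0.37).

33%: so far, on the mean, the two forming bonds have come at the saddle point; over 342 steps of the class, computed alike, the median is 34%, and the middle eight tenths run from 29% to 41%: this step lies inside that span. Cut in two at their median reaction energy, -30.7 kcal/mol, these steps part so: the more downhill half has its saddle points at a median of 32%, the other half at 36%: 4 points apart, the more downhill half the less far along, but step by step the tie is weak (a correlation of +0.33 between reaction energy and progress; under +0.50): in this class the two halves do not part clearly; this step is of the less downhill half. Its class beside two others computed alike, in the order of their median reaction energies; each gives that median and the median of how far the bonds have come at the saddle points: 273 steps of the kind a 1,3-dipolar cycloaddition of a nitrile imine to an alkene: -56.0 kcal/mol, 23%; this step's own class, 342 steps: -30.7 kcal/mol, 34%; 34 steps of the kind a [2+2] cycloreversion of a beta-lactam to an alkene and an isocyanate: +13.8 kcal/mol, 66%. A next step of this step's class has 7 points to allow for around the class's median: eight of ten or more of its steps keep within that.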